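What did the forecaster have to go on? It had the drawn structures, the list of bonds that change, and the questions asked. It had no energy, no geometry and no bond order from any calculation.

The structures come first. The reaction is `[CH2:1]([OH:9])[OH:3].C[CH:8]=O>>[H]/[O+:9]=[C-:1]\[H].[H][H].C[C:8](=O)[OH:3]`, and partner A is `[OH:9][CH2:1][OH:3]`, which bears C1, O3, H1 and O9, and partner B is `C[CH:8]=O`, which bears H8 and C8. Reading the drawing, C1-H1 breaks and C1-O3 breaks, so C1 keeps only one hydrogen and the hydroxyl oxygen O9. On the other molecule H8-C8 breaks. Then H8-H1 forms, which gives dihydrogen, and O3-C8 forms, which gives the acid `C[C:8](=O)[OH:3]`. The reacting atoms C1, O3, C8, H8 and H1 close a ring of five at the saddle point.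

How did the forecaster get from this to a barrier? The forecaster reasoned that stripping a saturated carbon of a hydrogen and a hydroxyl group at once should cost a great deal. It thought that the lone pair on the remaining oxygen would soften this cost only in part. The forecaster argued that the new hydrogen-hydrogen bond and the change of aldehyde into acid would pay back some of it, yet it expected the step as a whole to be strongly uphill. The forecaster held that the barrier should lie well above that climb, since so many bonds would have to change in one cyclic array.

And the look of the saddle point? The forecaster reasoned that a step so far uphill should have a transition state like its products. It expected the hydrogen-hydrogen distance to be close to its bonded value already. It expected the new carbon-oxygen bond to be largely made.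

What must be known to test this? The geometry, to begin with. The calculation places H8-H1 at 0.95 Å and O3-C8 at 1.49 Å and C1-H1 at 1.50 Å and H8-C8 at 1.78 Å and C1-O3 at 1.86 Å at the transition state. For a sense of where the two new bonds are heading, the calculation gives an H8-H1 distance of 0.76 Å at the product end of the path and an O3-C8 distance of 1.36 Å.

How far have the bonds changed by another yardstick? A convention is needed here: bond orders are Wiberg bond orders in the IAO basis, at B3LYP-D3(BJ)/def2-SVP. By that yardstick, on average the several forming and breaking bonds stand at 64% of their change in bond order at the transition state. For the two new bonds taken singly, H8-H1 has covered 53% of the way to its product bond order, and O3-C8 has covered 76% of the way to its product bond order. As to the course of the path, the path runs in one stage.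

Now the energies, which need their own convention: what follows is electronic energy at ωB97M-V/def2-TZVP on geometries from B3LYP-D3(BJ)/def2-SVP in the gas phase wherever nothing else is named, with each barrier counted from the complex of the two partners. The calculation gives a barrier of 103.5 kcal/mol in electronic energy above the complex of the two partners at ωB97M-V/def2-TZVP//B3LYP-D3(BJ)/def2-SVP in the gas phase. Across the whole step it gives a reaction energy of 68.5 kcal/mol in electronic energy between the minima at the two ends of the path at ωB97M-V/def2-TZVP//B3LYP-D3(BJ)/def2-SVP in the gas phase.

Where does the cost sit between the two molecules? A separate bookkeeping, with its own zero, speaks to that: the 83.9 kcal/mol of electronic energy to distort partner A, the 71.1 kcal/mol of electronic energy to distort partner B and the electronic interaction energy of -67.2 kcal/mol between them add up to the barrier of 87.8 kcal/mol in electronic energy above the separated molecules at B3LYP-D3(BJ)/def2-SVP in the gas phase.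

The verdicts remain, item by item. On the height: the blind forecast of 85.0 kcal/mol for the barrier in electronic energy above the complex of the two partners at ωB97M-V/def2-TZVP//B3LYP-D3(BJ)/def2-SVP in the gas phase came out 18.5 kcal/mol too low. On the place of the saddle point along the path: the blind forecast that the transition state would be late holds: the saddle point is late. On the dihydrogen contact: the blind forecast of 1.00 Å for H8-H1 at the transition state came out 0.05 Å too long, which counts as a hit. On the new bond from O3 to C8: the forecast of 1.70 Å for O3-C8 came out 0.21 Å too long.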